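The bonds that have to be made and broken are read from the reaction as drawn: `COC(=O)[c:1]1[n:7][cH:9][cH:4][n:8][n:3]1.CO[C:11](C)=[CH2:10]>>COC(=O)[C@@:1]12[N:7]=[CH:9][C@@H:4]([N:8]=[N:3]1)[CH2:10][C@@:11]2(C)OC`. The step drawn here, read from left to right, is a Diels-Alder reaction of an azine with an alkene. On the left stand two molecules. The azine is a six-membered ring of three carbon and three nitrogen atoms, running C1, N7, C9, C4, N8, N3 and back to C1, with N3 and N8 bonded to each other. C1 lies between N3 and N7 and bears the ester group, a methyl ester; C4 lies between N8 and C9 and bears one hydrogen, as does C9. The alkene has C11-C10 as its double bond: C10 is a methylene end, and C11 bears a methyl group and a methoxy group. Two new bonds stand on the product side, C1-C11 and C4-C10, and no pair of atoms bonded on the left is parted on the right. C1-C11 joins the ester-bearing ring carbon to the methoxy-bearing alkene carbon; C4-C10 joins the ring carbon with its hydrogen to the methylene end. C11-C10 drops to a single bond. In the ring, C1-N3, C1-N7, N8-C4 and C9-C4 each drop to a single bond. N3-N8 rises to a double bond, and N7-C9 rises to a double bond. The product is one bicyclic molecule: C1 and C4 are its bridgeheads, linked by three bridges of two atoms each, N7 and C9, N3 and N8, C11 and C10. Each pair of bridges makes a six-membered ring. C1, C4 and C11 are drawn as stereocentres. Both levels are run on one set of geometries, from B3LYP-D3(BJ)/def2-SVP; each reaction energy is taken between the separate, relaxed molecules of the two sides; electronic energies in the gas phase are used throughout. For this step the calculation gives a reaction energy of 2.9 kcal/mol at B3LYP/def2-SVP and of -9.7 kcal/mol at B3LYP-D3(BJ)/def2-SVP: the reaction energy shifts by -12.6 kcal/mol; the two levels give the reaction energy opposite signs. Within the class, over 586 counted steps, the median shift is -10.4 kcal/mol, with eight of ten between -12.3 kcal/mol and -8.6 kcal/mol; this step, one of those counted, lies under that span. With a further step of this class in hand, the class's rule gives that step's reaction energy at B3LYP-D3(BJ)/def2-SVP as the one at B3LYP/def2-SVP less 10.4 kcal/mol; 1.9 kcal/mol is the margin (how far that span reaches from its median); the margin tells how well the one level can stand in for the other in this class, not how accurate either is. This step by the rule: 2.9 kcal/mol less 10.4 kcal/mol comes to -7.5 kcal/mol; the calculation at B3LYP-D3(BJ)/def2-SVP has -9.7 kcal/mol, a gap of 2.2 kcal/mol, outside the margin.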